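Which alkyne carbon takes the sulfur when `C#CC` meets `COC(=O)c1ccc(SO)cc1`?

That is a good question to answer slowly, and the place to begin is the drawing. The alkyne, with its labels, is `C[C:7]#[CH:2]`. Its two triply bonded carbons are unlike: C2 is the terminal carbon and keeps its own hydrogen, and C7 carries the methyl group. The partner, with its labels, is `COC(=O)c1ccc([S:4][OH:1])cc1`. Here S4 stands on a benzene ring that also bears a methyl ester group, O1 is bonded to S4, and H1 is bonded to O1. In the products O1 is still bonded to S4, and H1 has moved over to the alkyne.

Either alkyne carbon can take the sulfur, and that gives the fork. One way is drawn as `C[C:7]#[CH:2].COC(=O)c1ccc([S:4][OH:1])cc1>>COC(=O)c1ccc([S@@:4]([C:7](C)=[CH2:2])=[O:1])cc1`. On this route C7-S4 forms, C2-H1 forms and O1-H1 breaks, and the product has sulfur on the carbon that bears the methyl group, with a terminal methylene end. The other way is drawn as `C[C:7]#[CH:2].COC(=O)c1ccc([S:4][OH:1])cc1>>COC(=O)c1ccc([S@@:4](/[CH:2]=[CH:7]/C)=[O:1])cc1`. There C2-S4 forms, C7-H1 forms and O1-H1 breaks, and the product has sulfur on the terminal carbon of the chain, with the methyl group at the other end of the new double bond. Both routes make two new bonds and break one, and the alkyne carbons simply swap roles.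

That leaves three open questions. How far have the changing bonds come at each transition state? What barrier does each route have? And where do the two transition states differ?

To follow the bonds we need a measure: the bond orders are of Wiberg's kind, in the IAO basis and the charges are IAO charges, at B3LYP-D3(BJ)/def2-SVP. Take the route that puts sulfur on C7. In the calculation, C2-H1 stands at 43% of its change in bond order at the transition state of the sulfur at more substituted carbon path, and C7-S4 stands at 38% of its change in bond order. Does one of those two new bonds run ahead of the other? C2-H1 and C7-S4 are about equally far along at the transition state of the sulfur at more substituted carbon path. And what of the hydrogen, leaving O1 and arriving at C2? At the transition state of the sulfur at more substituted carbon path, O1-H1 and C2-H1 are about equally far along.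

Now turn to the route that puts sulfur on C2. Here C7-H1 stands at 41% of its change in bond order at the transition state of the sulfur at less substituted carbon path, and C2-S4 stands at 43% of its change in bond order. For the hydrogen on this route, O1-H1 and C7-H1 are about equally far along at the transition state of the sulfur at less substituted carbon path. Where on the way from reactants to product do these structures stand? The transition state is central in both paths.

Next come the energies, and one convention covers them: unless the sentence names something else, read every energy as electronic energy at ωB97M-V/def2-TZVP on geometries from B3LYP-D3(BJ)/def2-SVP in the gas phase and every barrier as measured from the separated molecules. Set the two routes side by side: from the sulfur at less substituted carbon path to the sulfur at more substituted carbon path the barrier in electronic energy above the separated molecules at ωB97M-V/def2-TZVP//B3LYP-D3(BJ)/def2-SVP in the gas phase goes down by 3.8 kcal/mol, from 17.4 kcal/mol to 13.6 kcal/mol. On that comparison, the sulfur at more substituted carbon path is favoured over the sulfur at less substituted carbon path, of the paths computed.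

What sets the two transition states apart? Start with what they share: the two paths are about the same in the share of its change in bond order that O1-H1 has made, the charge on O1 and the charge on H1, all at the transition state. The alkyne carbons are the next place to look. The calculation has a charge of -0.35 e on C2 at the transition state of the sulfur at more substituted carbon path and a charge of 0.02 e on C7. On the other route, the same two atoms show a charge of -0.20 e on C2 at the transition state of the sulfur at less substituted carbon path and a charge of -0.15 e on C7. Sulfur comes next: the charge on S4 at the transition state of the sulfur at more substituted carbon path, 0.63 e, is more negative than that at the transition state of the sulfur at less substituted carbon path, 0.67 e.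

What about the two products? The reaction energy in electronic energy between the separate, relaxed molecules of the two sides at ωB97M-V/def2-TZVP//B3LYP-D3(BJ)/def2-SVP in the gas phase on the sulfur at more substituted carbon path, -28.5 kcal/mol, is lower than that on the sulfur at less substituted carbon path, -27.2 kcal/mol. One last comparison of barriers is there for you to set beside the gap above: the barrier in electronic energy above the separated molecules at B3LYP-D3(BJ)/def2-SVP in the gas phase on the sulfur at more substituted carbon path, 7.5 kcal/mol, is lower than that on the sulfur at less substituted carbon path, 12.0 kcal/mol.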